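`C[C:5](C)=[N+:6](Cc1ccccc1)[BH3-:7]`

What happens to the shift of a hydrogen from boron to carbon when the group on N6 is cyclopropyl in place of benzyl?

Start with what stays the same in both reactions. C5 carries two methyl groups and is joined by a double bond to N6, which has a positive formal charge. N6 is also bonded to B7, a boron with a negative formal charge and three hydrogens, and one of those hydrogens is H7. Here is the benzyl reaction as drawn: `C[C:5](C)=[N+:6](Cc1ccccc1)[BH3-:7]>>C[CH:5](C)[N:6](Cc1ccccc1)[BH2:7]`. Here is the cyclopropyl reaction: `C[C:5](C)=[N+:6](C1CC1)[BH3-:7]>>C[CH:5](C)[N:6](C1CC1)[BH2:7]`. In each, H7-C5 forms and B7-H7 breaks in the same step, and the drawing has C5-N6 drop to a single bond. Each product has the former H7 on C5, two hydrogens left on B7, and no formal charges.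

One thing differs: the group on N6. In one member, N6 carries a benzyl group, attached through its methylene carbon. In the other, N6 carries a cyclopropyl ring, attached directly through a ring carbon. The varied group therefore stands one atom away from C5 and from B7, the two atoms between which H7 travels. N6 keeps its three neighbours throughout.

Two questions are open. What does the swap do to the barrier? And what does each transition state look like, with H7 on its way between B7 and C5?

Take the barrier to begin with. Barriers are counted from the reactant at its lowest located minimum; unless something else is named they are given in electronic energy, in the gas phase, at ωB97M-V/def2-TZVP//B3LYP-D3(BJ)/def2-SVP. Going through the pair, from the cyclopropyl member to the benzyl member the barrier in electronic energy above the reactant at its lowest located minimum at ωB97M-V/def2-TZVP//B3LYP-D3(BJ)/def2-SVP in the gas phase goes up by 1.7 kcal/mol, from 23.8 kcal/mol to 25.5 kcal/mol.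

Now the transition states. The group stands on N6, and C5 is the neighbour of N6 that receives H7. The bond to ask about next is H7-C5, and then B7-H7. By bond order is meant the Wiberg bond order in the IAO basis, at B3LYP-D3(BJ)/def2-SVP. How long is each of these two bonds in each member, how much of their change in bond order have they made, and how evenly do they change? The two members are about the same in the H7-C5 distance, the B7-H7 distance, the mean share of their change in bond order that the two forming and breaking bonds have made and the synchronicity, all at the transition state. Along the path, the transition state is early in both members.

Where does each step end? Set each product against its reactant: the reaction energy in electronic energy between the reactant and the product, each at its lowest located minimum at ωB97M-V/def2-TZVP//B3LYP-D3(BJ)/def2-SVP in the gas phase for the cyclopropyl member, -24.0 kcal/mol, and that for the benzyl member, -23.2 kcal/mol, are about the same.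

The two barriers can also be read with the method that produced the geometries: the barrier in electronic energy above the reactant at its lowest located minimum at B3LYP-D3(BJ)/def2-SVP in the gas phase for the benzyl member, 27.2 kcal/mol, is higher than that for the cyclopropyl member, 25.4 kcal/mol.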